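`CN(C)[C:5]([N-:4][N+:1]#[C:6]C)=[O:8]`

What is the barrier of this step, and how many correct numbers can stand for its one saddle point?

C5 carries the dimethylamino group and a double bond to O8, and its third neighbour is N4, which bears a formal negative charge. N4 is joined to N1, which bears a formal positive charge and a triple bond to C6. C6 carries a methyl group. The reaction as drawn is `CN(C)[C:5]([N-:4][N+:1]#[C:6]C)=[O:8]>>CN(C)[c:5]1[n:4][n:1][c:6](C)[o:8]1`.

The step drawn here, read from left to right, is a ring closure of an N-acyl nitrile imine to a 1,3,4-oxadiazole.

The bond C6-O8 forms. As drawn, C5-O8 drops to a single bond, N1-C6 drops to a double bond and N4-C5 rises to a double bond. The product holds a five-membered ring.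

How high is the saddle point between these two structures? What becomes of that height as the kind of energy changes? And from which minimum does the count begin?

What follows is electronic energy at ωB97M-V/def2-TZVP on geometries from B3LYP-D3(BJ)/def2-SVP in the gas phase wherever nothing else is named, with each barrier counted from the reactant at its lowest located minimum. In the calculation the step has a barrier of 6.6 kcal/mol in electronic energy above the reactant at its lowest located minimum at ωB97M-V/def2-TZVP//B3LYP-D3(BJ)/def2-SVP in the gas phase.

The first change of kind brings in zero-point energy, and the step then has a barrier of 6.0 kcal/mol in electronic energy with zero-point energy above the reactant at its lowest located minimum at ωB97M-V/def2-TZVP//B3LYP-D3(BJ)/def2-SVP in the gas phase. Enthalpy comes next, with a barrier of 5.5 kcal/mol in enthalpy above the reactant at its lowest located minimum at ωB97M-V/def2-TZVP//B3LYP-D3(BJ)/def2-SVP in the gas phase. Going from electronic energy to enthalpy at B3LYP-D3(BJ)/def2-SVP in the gas phase lowers the barrier, counted from the reactant at its lowest located minimum, by 1.1 kcal/mol.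

Free energy is the next kind, and the harmonic treatment gives a barrier of 7.2 kcal/mol in free energy (harmonic, 1 atm) above the reactant at its lowest located minimum at ωB97M-V/def2-TZVP//B3LYP-D3(BJ)/def2-SVP in the gas phase. Going from electronic energy to free energy (harmonic, 1 atm) at B3LYP-D3(BJ)/def2-SVP in the gas phase moves the barrier, counted from the reactant at its lowest located minimum, by 0.6 kcal/mol, which counts as about the same. The treatment of the low modes is the next choice, and the computed step has a barrier of 6.8 kcal/mol in free energy (low modes after Grimme, 1 atm) above the reactant at its lowest located minimum at ωB97M-V/def2-TZVP//B3LYP-D3(BJ)/def2-SVP in the gas phase.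

The standard state of a free energy for a dissolved species is the fixed concentration to which that species is referred. Referred to that concentration, the harmonic treatment gives a barrier of 7.2 kcal/mol in free energy (harmonic, 1 M) above the reactant at its lowest located minimum at ωB97M-V/def2-TZVP//B3LYP-D3(BJ)/def2-SVP in the gas phase. With the low modes after Grimme, the same reference gives a barrier of 6.8 kcal/mol in free energy (low modes after Grimme, 1 M) above the reactant at its lowest located minimum at ωB97M-V/def2-TZVP//B3LYP-D3(BJ)/def2-SVP in the gas phase.

From where is the barrier counted? This step starts from one molecule, so there are no two partners to separate. The path has a starting point of its own, and from it the step has a barrier of 6.6 kcal/mol in electronic energy above the minimum at the reactant end of the path at ωB97M-V/def2-TZVP//B3LYP-D3(BJ)/def2-SVP in the gas phase.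

Where does the step lead? The step has a reaction energy of -23.1 kcal/mol in electronic energy between the minima at the two ends of the path at B3LYP-D3(BJ)/def2-SVP in the gas phase. The step has a reaction energy of -32.1 kcal/mol in electronic energy between the minima at the two ends of the path at ωB97M-V/def2-TZVP//B3LYP-D3(BJ)/def2-SVP in the gas phase.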